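`C[S@H+:2][Si-:4](c1ccccc1)c1ccccc1`

I start with the bonds: Si4-H2 has to be made and S2-H2 has to be broken, in this step: `C[S@H+:2][Si-:4](c1ccccc1)c1ccccc1>>C[S:2][SiH:4](c1ccccc1)c1ccccc1`. I read the left side. H2 is bonded to S2. S2 also carries a methyl group and Si4. S2 bears a formal plus charge. Si4 carries two phenyl groups and S2. Si4 bears a formal minus charge. Now I read the right side. S2 carries the methyl group and Si4, with no formal charge. Si4 carries two phenyl groups, S2 and the former H2, again with no formal charge. So H2 moves from one atom to its neighbour, and the two formal charges are gone. S2 and Si4 are bonded on both sides of the arrow. Both phenyl groups and the methyl group stay as drawn on both sides.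

As drawn, from left to right, this step is a shift of a hydrogen from sulfur to silicon in the Lewis adduct of a silylene with a single thiol molecule, the second half of the insertion into the S-H bond, computed in the gas phase.

I now want the path from the left structure to the right one. I fix two conventions before I touch it. I count like this: unless something else is named, barriers are counted from the minimum at the reactant end of the path and given in electronic energy, in the gas phase, at B3LYP-D3(BJ)/def2-SVP. For the bonds, by bond order is meant the Wiberg bond order in the IAO basis.

My eye stays on H2, the atom that moves. I take its two bonds, Si4-H2 and S2-H2, and read them at a point on the path. 49% into the stretch of the path in which the bonds change, the electronic energy at B3LYP-D3(BJ)/def2-SVP in the gas phase stands at 11.8 kcal/mol above the minimum at the reactant end of the path; Si4-H2 is 1.79 Å long (bond order 0.35), S2-H2 is 1.49 Å long (0.61).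

I keep both bonds in view. Where does the transition state lie? The transition state comes at 61% of the stretch of the path in which the bonds change.

How high is the path at that point? I write down a barrier that comes to 12.5 kcal/mol above the minimum at the reactant end of the path, in electronic energy at B3LYP-D3(BJ)/def2-SVP in the gas phase. Next to it I put a barrier that comes to 15.5 kcal/mol above the minimum at the reactant end of the path, in electronic energy at ωB97M-V/def2-TZVP//B3LYP-D3(BJ)/def2-SVP in the gas phase.

How much of the change in bond order in Si4-H2 and S2-H2 is done at the transition state? The two forming and breaking bonds have made 56% of their change in bond order at the transition state, on average: by that measure (under 40% early, over 60% late) it is central; where it lies on the way, in per cent of the stretch, is another measure.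

I commit to one picture of the whole course. The path has a single stage.

I go on along the path and read H2 again, with Si4-H2 and S2-H2 as my two bonds. 90% into the stretch of the path in which the bonds change, the electronic energy at B3LYP-D3(BJ)/def2-SVP in the gas phase stands at 7.9 kcal/mol above the minimum at the reactant end of the path; Si4-H2 is 1.53 Å long (bond order 0.80), S2-H2 is 1.96 Å long (0.15).

The path goes on beyond the point at 90% of that stretch: the energy there is still 55.7 kcal/mol above the minimum at the product end of the path. I record a -47.8 kcal/mol reaction energy between the minima at the two ends of the path, in electronic energy at B3LYP-D3(BJ)/def2-SVP in the gas phase.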